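The groups at the reacting atoms can be read off the drawing of `COc1ccc(/[N:9]=[CH:8]/[C:1](C)=[N+:5]=[N-:4])cc1>>COc1ccc(-[n:9]2[cH:8][c:1](C)[n:5][n:4]2)cc1`. As drawn, from left to right, this step is a ring closure of an alpha-diazoimine to a 1,2,3-triazole.

What stands at the imine end of the molecule? N9 carries a benzene ring, and that ring has a methoxy group para to N9. N9 is double-bonded to C8. C8 bears one hydrogen, and its other neighbour is C1.

What stands at the diazo end? C1 bears a methyl group and no hydrogen. Besides C8 and the methyl carbon, its one further neighbour is N5, joined by a double bond as drawn. N5 has a formal positive charge and is bonded to N4, the terminal atom, which has a formal negative charge and no other neighbour. The two charges cancel, and the molecule as a whole is neutral.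

Which atoms lie between the two ends? Counting from N9 through C8, C1 and N5 to N4 gives a chain of five atoms, with the aryl group on one end and a bare nitrogen on the other.

Which bond is new? N9-N4 forms and joins the two ends of that chain, so a five-membered ring closes.

What changes along the chain, and what does each atom bear in the product? N9-C8 drops to a single bond. C8-C1 gains double-bond character, and C1-N5 drops to a single bond. N9 now bears the aryl group and two ring neighbours, C8 its hydrogen, and C1 its methyl group. N5 and N4 bear no substituent and no formal charge.

Both barriers are electronic energies in the gas phase, counted from the minimum at the reactant end of the path, on geometries from B3LYP-D3(BJ)/def2-SVP. This step's barrier reads 11.1 kcal/mol at M06-2X/def2-TZVP and 8.8 kcal/mol at ωB97M-V/def2-TZVP, a move by -2.3 kcal/mol. Among the 31 steps of its class computed alike the median move is -2.2 kcal/mol; between -2.3 kcal/mol and -2.2 kcal/mol lie eight of ten: this step lies at the lower edge of that span. For a next step of this class computed alike: add the class's median to the barrier at M06-2X/def2-TZVP and allow for 0.1 kcal/mol: in eight of ten or more of these steps the sum lay that near the barrier at ωB97M-V/def2-TZVP. On this step itself 11.1 kcal/mol with the median added gives 8.9 kcal/mol, 0.1 kcal/mol from the 8.8 kcal/mol at ωB97M-V/def2-TZVP: within that allowance; taken as it is, the barrier at M06-2X/def2-TZVP misses that at ωB97M-V/def2-TZVP by 2.3 kcal/mol; this step is one of the 31 steps counted.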